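`CO[C:7]1=[CH:1][C@H:6]2[O:4][C:11](=O)[C@@H:2]1[C:8](C)=[C:9]2Br>>CO[c:7]1[cH:1][cH:6][c:9](Br)[c:8](C)[cH:2]1.O=[C:11]=[O:4]`

`CO[C:7]1=[CH:1][C@H:6]2[O:4][C:11](=O)[C@@H:2]1[C:8](C)=[C:9]2C(F)(F)F>>CO[c:7]1[cH:1][cH:6][c:9](C(F)(F)F)[c:8](C)[cH:2]1.O=[C:11]=[O:4]`

The two reactions shown share their class: either one, taken from left to right as drawn, is a retro-Diels-Alder loss of carbon dioxide from the bicyclic adduct of a 2-pyrone and an alkyne.

The bromo member bears a bromine atom on C9 and the trifluoromethyl member a trifluoromethyl group on C9; this is the single change between the two structures. On the left-hand side of each reaction stands one bicyclic molecule. Its bridgehead carbons C2 and C6 are joined by three bridges: C7 and C1, C8 and C9, and the lactone bridge of C11 and O4, in which C11 also carries a carbonyl oxygen. On the right-hand side stand two molecules: a benzene ring bearing the methoxy group on C7, the methyl group on C8 and the varied group on C9, and carbon dioxide, built from C11, O4 and the carbonyl oxygen. The same bonds change in both members. C2-C11 and C6-O4 are gone. O4-C11 rises to a double bond. C2-C7, C2-C8, C1-C6 and C6-C9, drawn single on the left, and C7-C1 and C8-C9, drawn double there, are bonds of the benzene ring on the right. The varied group stands on C9 on both sides. C9 is an end of the C8-C9 and C6-C9 bonds, and it lies next to C6, one end of a broken bond. C8 stands between C9 and C2, the end of the other broken bond.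

In the solvent model no structure is relaxed again: reactants and products stand as optimised in the gas phase; lower means further towards the negative; at 1.0 kcal/mol or less apart, two reaction energies are too close to call; either member's reaction energy is a difference between the separate, relaxed molecules of the two sides: right-hand side less left-hand side; what is compared throughout is the electronic reaction energy at B3LYP-D3(BJ)/def2-SVP.

The bromo member's reaction energy in the gas phase amounts to -43.3 kcal/mol, the trifluoromethyl member's to -44.5 kcal/mol: the trifluoromethyl member is lower in reaction energy by 1.2 kcal/mol.

In a conductor-like polarizable continuum model of acetonitrile the reaction energy of the bromo member is -40.8 kcal/mol and that of the trifluoromethyl member -41.6 kcal/mol: a difference of 0.8 kcal/mol, too close to call.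

Subtracting the bromo member's reaction energy from the trifluoromethyl member's gives the energy of a formal exchange: the trifluoromethyl member's reaction forwards, the bromo member's backwards.

As the medium changes, the bromo member's reaction energy shifts by +2.5 kcal/mol, the trifluoromethyl member's by +2.9 kcal/mol; the difference reads -1.2 kcal/mol in the gas phase and -0.8 kcal/mol in the conductor-like model of acetonitrile and so changes by 0.4 kcal/mol.

From 245 reactions of this class 326 pairs were formed and counted: the median shift of a reaction energy is 3.1 kcal/mol in size, the median change of a difference 0.3 kcal/mol; eight in ten differences change by 0.5 kcal/mol or less; a lower member can be named in the gas phase in 247 pairs: in the conductor-like model of acetonitrile the same member is lower in 234, the other in none, and the call is too close in 13; this pair is part of that count.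

In the case of one more pair from this class, the difference in the gas phase is kept as the estimate in the conductor-like model of acetonitrile, with 0.5 kcal/mol either way covering eight cases out of ten; the ranking is kept in 234 of 247 ranked pairs; single reaction energies are shifted at least twice as much, 3.1 kcal/mol against 0.3 kcal/mol in the median; the counts compare one setting with the other and give no verdict on the continuum model.

In this pair the difference changes by 0.4 kcal/mol, within the rule's 0.5 kcal/mol; and a ranking is possible in the gas phase (the trifluoromethyl member lower) but not in the conductor-like model of acetonitrile.

How often such an estimate holds was counted on some computed cases of the class; for further cases it may hold less often.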